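The alkyne `C[C:6]#[C:1]C` carries one methyl group on each of its triple-bonded carbons, C6 and C1. In `C[CH:4](C)[CH3:8]` the central carbon C4 bears one hydrogen, H4, and three methyl groups; one of these is C8, and H8 sits on it. The labelled equation is `C[C:6]#[C:1]C.C[CH:4](C)[CH3:8]>>C[C:4](C)=[CH2:8].C/[CH:6]=[CH:1]\C`.

Which bonds have to change? C4-H4 breaks and C8-H8 breaks, while H4-C6 forms and H8-C1 forms. Between the two carbons that give up a hydrogen, C4-C8 rises to a double bond, leaving `C=C(C)C`. On the other side the triple bond C6-C1 drops to a double bond, and both hydrogens end up on the same side of it in `C/C=C\C`.

What shape do the reacting atoms take on the way? At the saddle point C4, H4, C6, C1, H8 and C8 form a ring of six atoms. The saddle point and the minima on both sides were optimised at B3LYP-D3(BJ)/def2-SVP in the gas phase; every other level enters as a single point on those geometries.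

How high does this ring lie, and how does the answer depend on the level that is asked? A convention comes before any energy: what follows is electronic energy at B3LYP-D3(BJ)/def2-SVP in the gas phase wherever nothing else is named, with each barrier counted from the separated molecules.

What do the three levels give for the climb? In the calculation, on the geometries optimised at B3LYP-D3(BJ)/def2-SVP, the saddle point's and those of the minima on both sides, the barrier in electronic energy above the separated molecules in the gas phase comes to 42.2 kcal/mol at B3LYP-D3(BJ)/def2-SVP, 48.1 kcal/mol at B3LYP/def2-SVP and 51.6 kcal/mol at ωB97M-V/def2-TZVP.

And the energy between the two sides? At the geometry's own level the step shows a -10.0 kcal/mol reaction energy in electronic energy between the separate, relaxed molecules of the two sides at B3LYP-D3(BJ)/def2-SVP in the gas phase. Next stands a -9.2 kcal/mol reaction energy in electronic energy between the separate, relaxed molecules of the two sides at B3LYP/def2-SVP//B3LYP-D3(BJ)/def2-SVP in the gas phase. The third level yields a -8.4 kcal/mol reaction energy in electronic energy between the separate, relaxed molecules of the two sides at ωB97M-V/def2-TZVP//B3LYP-D3(BJ)/def2-SVP in the gas phase.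

What part of the barrier belongs to the dispersion term? Here, at B3LYP-D3(BJ)/def2-SVP, in electronic energy, the D3(BJ) dispersion term lowers the barrier, counted from the separated molecules, by 5.9 kcal/mol.

What remains is the shift against the geometry's own level: in electronic energy in the gas phase, the change from B3LYP-D3(BJ)/def2-SVP to ωB97M-V/def2-TZVP//B3LYP-D3(BJ)/def2-SVP raises the barrier, counted from the separated molecules, by 9.3 kcal/mol.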